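In `c1cncc([N+:1]([CH-:3][CH:4]=[CH2:5])=[CH2:7])c1>>c1cncc([N:1]2[CH:3]=[CH:4][CH2:5][CH2:7]2)c1` the one bond to make is C7-C5, and it forms between the methylene carbon C7 and the vinyl end C5. In the same step N1-C7 drops to a single bond, C4-C5 drops to a single bond, and C3-C4 rises to a double bond. The reactant is a neutral molecule overall that carries two formal charges: the plus sits on N1 and the minus on C3. N1 has three neighbours: C7, joined by a double bond; C3, joined by a single bond; and a pyridine ring, attached through the ring carbon two atoms along from the ring nitrogen. C7 is a methylene end with two hydrogens. C3 bears one hydrogen and the vinyl group made up of C4 and C5, and C5 is a methylene end as well. The product carries no formal charges and holds a new ring of five atoms, one nitrogen and four carbons. In that ring N1 now has three single bonds, C3 and C4 each bear one hydrogen, and C5 and C7 each bear two hydrogens.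

The numbers of 35 reactions of our own computing, each, as drawn, a 1,5-electrocyclisation of a C-vinyl azomethine ylide, stand together on a card (a summary in numbers, counted over reactions of one class) of this reaction's class; they all start from an azomethine ylide with a CH2 end, a vinyl group as the only group on its other carbon and a carbon group other than methyl on nitrogen. Measured from the minimum at the reactant end of the path, every barrier here is an electronic energy at ωB97M-V/def2-TZVP//B3LYP-D3(BJ)/def2-SVP in the gas phase. With 8.1 kcal/mol as their median, eight of ten of the card's barriers fall between 7.6 kcal/mol and 9.4 kcal/mol. Tried on its own members, each left out in turn, the median of the others misses the calculated barrier by 0.8 kcal/mol on the mean; 89% of these estimates lie within two kcal/mol. The estimate for this reaction is 8.1 kcal/mol: the median of the members beside it. The barrier that the calculation finds for this reaction is 8.1 kcal/mol. Held against the range that eight in ten of the card's barriers fill, this barrier lies inside it. The estimate meets the calculated barrier to the tenth; the card's mean error is 0.8 kcal/mol. At the saddle point, in eight of ten of the card's reactions C7-C5 measures between 2.46 Å and 2.52 Å; the card's estimate is 2.49 Å, the calculated length 2.49 Å.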